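The step as drawn joins two molecules: `C[C:9](=[CH2:8])[CH:7]=[O:5].c1coc([CH:6]=[CH2:1])c1>>C[C:9]1=[CH:7][O:5][CH2:1][C@@H:6](c2ccco2)[CH2:8]1`. In the first molecule, C9 bears a methyl group and links the methylene end C8 to the aldehyde carbon C7, which holds O5. In the second molecule, C6 bears the furan ring, and C1 is the methylene end of the vinyl group.

Two bonds form, C8-C6 and O5-C1. C9-C7 rises to a double bond. C8-C9, C7-O5 and C6-C1 each drop to a single bond. The drawn product holds a ring of six atoms. As drawn, from left to right, this step is a hetero-Diels-Alder reaction of a heterodiene with an alkene.

What might one expect from these structures? The forecaster reasoned that the furan ring on C6 should carry the positive charge developing there. It reasoned that the carbonyl group would make C8 the electrophilic site. The forecaster judged O5 and C1 to be mismatched on charge, and it thought that this bond would lag. The forecaster expected C8-C6 to form ahead of O5-C1. It expected no true intermediate, so the path should run in a single stage. The forecaster judged that the transition state would be central. It reasoned that the lost conjugation of the vinyl group with the furan ring would raise the barrier. It thought that neutral partners with no catalyst would add to that.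

Unless something else is named, barriers are counted from the complex of the two partners and given in electronic energy, in the gas phase, at B3LYP-D3(BJ)/def2-SVP. The bond orders are of Wiberg's kind, in the IAO basis.

The atoms to watch are C8 and C6 on one side, O5 and C1 on the other. 26% of the way along the stretch of the path in which the bonds change, the electronic energy at B3LYP-D3(BJ)/def2-SVP in the gas phase lies 17.2 kcal/mol above the complex of the two partners; C8-C6 measures 2.43 Å (bond order 0.12), O5-C1 measures 2.21 Å (0.15).

Where does the transition state lie? 53% of the stretch of the path in which the bonds change lies before the transition state. The blind forecast that the transition state would be central holds: the two forming bonds have made 43% of their change in bond order at the transition state, on average: by that measure (under 40% early, over 60% late) it is central; where it lies on the way, in per cent of the stretch, is another measure.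

How high does the path reach? The calculation arrives at a 28.8 kcal/mol barrier at ωB97M-V/def2-TZVP//B3LYP-D3(BJ)/def2-SVP in the gas phase, in electronic energy, above the complex of the two partners. The path's own profile has a 24.5 kcal/mol barrier at B3LYP-D3(BJ)/def2-SVP in the gas phase, in electronic energy, above the complex of the two partners. The blind forecast of 24.0 kcal/mol for the barrier in electronic energy above the complex of the two partners at B3LYP-D3(BJ)/def2-SVP in the gas phase proved 0.5 kcal/mol too low, which counts as a hit.

Do the two forming bonds change together or one after the other? At the transition state, O5-C1 and C8-C6 are about equally far along. C8-C6 reaches half of its change at 58% of the stretch of the path in which the bonds change, and O5-C1 reaches half of its change at 56% of that stretch. The blind forecast that C8-C6 would change before O5-C1 along the path stays open: the calculation does not settle it.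

And the shape of the path? The forecast that the path would run in one stage holds: the path has a single stage.

C8-C6 and O5-C1 come up once more beyond the transition state. 97% of the way along the stretch of the path in which the bonds change, the electronic energy at B3LYP-D3(BJ)/def2-SVP in the gas phase lies 6.3 kcal/mol below the complex of the two partners; C8-C6 measures 1.68 Å (bond order 0.90), O5-C1 measures 1.53 Å (0.89).

From the point at 97% of that stretch the energy has 15.5 kcal/mol yet to fall to the minimum at the product end of the path. The computed step has a reaction energy of -21.8 kcal/mol at B3LYP-D3(BJ)/def2-SVP in the gas phase, in electronic energy, between the minima at the two ends of the path.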